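`CC(=O)c1ccc(-c2ccc[c:2]([N+:7]#[C-:8])c2)cc1`

C2, a ring carbon, carries the isocyanide group through N7: N7 bears the formal plus charge, the terminal C8 bears the formal minus, and a triple bond joins the two. Both ring neighbours of C2 bear hydrogen. A second benzene ring is attached meta to C2, and that ring has an acetyl group para to the bond between the rings.

The step as drawn: `CC(=O)c1ccc(-c2ccc[c:2]([N+:7]#[C-:8])c2)cc1>>CC(=O)c1ccc(-c2ccc[c:2]([C:8]#[N:7])c2)cc1`

On the right side C2 is bonded to C8, N7 is the terminal atom, and the formal charges are gone. C2-C8 forms and C2-N7 breaks, and a triple bond between the two atoms is drawn on both sides. As drawn, from left to right, this step is a rearrangement of an isocyanide to a nitrile.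

Note for later: the saddle point and the minima on both sides were optimised at B3LYP-D3(BJ)/def2-SVP in gas phase, and every other level below is a single point on those geometries. Open points: How high is the barrier at the geometry's own level? What does each other level give for this saddle point? How far does each of those numbers sit from the geometry's own value?

Unless something else is named, an energy here is an electronic energy at B3LYP-D3(BJ)/def2-SVP in the gas phase, and a barrier is counted from the reactant at its lowest located minimum. The optimised saddle point carries a barrier of 42.2 kcal/mol in electronic energy above the reactant at its lowest located minimum at B3LYP-D3(BJ)/def2-SVP in the gas phase.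

Now the other levels, name by name, with a name's two basis sets side by side. Keeping the name and taking its second basis set, the calculation has a barrier of 39.4 kcal/mol in electronic energy above the reactant at its lowest located minimum at B3LYP-D3(BJ)/def2-TZVP//B3LYP-D3(BJ)/def2-SVP in the gas phase. The next name brings a barrier of 42.1 kcal/mol in electronic energy above the reactant at its lowest located minimum at ωB97X-D/def2-SVP//B3LYP-D3(BJ)/def2-SVP in the gas phase. Its second basis set brings a barrier of 38.9 kcal/mol in electronic energy above the reactant at its lowest located minimum at ωB97X-D/def2-TZVP//B3LYP-D3(BJ)/def2-SVP in the gas phase. A further single point comes out with a barrier of 37.1 kcal/mol in electronic energy above the reactant at its lowest located minimum at ωB97M-V/def2-TZVP//B3LYP-D3(BJ)/def2-SVP in the gas phase. The last one in my list has a barrier of 38.4 kcal/mol in electronic energy above the reactant at its lowest located minimum at M06-2X/6-31G(d)//B3LYP-D3(BJ)/def2-SVP in the gas phase.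

Next, the two ends of the step, nitrile against isocyanide, in the same order. The starting entry is a reaction energy of -19.2 kcal/mol in electronic energy between the separate, relaxed molecules of the two sides at B3LYP-D3(BJ)/def2-SVP in the gas phase. Then comes a reaction energy of -20.8 kcal/mol in electronic energy between the separate, relaxed molecules of the two sides at B3LYP-D3(BJ)/def2-TZVP//B3LYP-D3(BJ)/def2-SVP in the gas phase. The next pair opens with a reaction energy of -18.7 kcal/mol in electronic energy between the separate, relaxed molecules of the two sides at ωB97X-D/def2-SVP//B3LYP-D3(BJ)/def2-SVP in the gas phase. Its partner entry is a reaction energy of -20.3 kcal/mol in electronic energy between the separate, relaxed molecules of the two sides at ωB97X-D/def2-TZVP//B3LYP-D3(BJ)/def2-SVP in the gas phase. The single point after that yields a reaction energy of -19.6 kcal/mol in electronic energy between the separate, relaxed molecules of the two sides at ωB97M-V/def2-TZVP//B3LYP-D3(BJ)/def2-SVP in the gas phase. My list closes here with a reaction energy of -19.6 kcal/mol in electronic energy between the separate, relaxed molecules of the two sides at M06-2X/6-31G(d)//B3LYP-D3(BJ)/def2-SVP in the gas phase.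

Back to the saddle point, and to the last open point: the distance of each barrier from the geometry's own value, entry by entry. Take the second basis set of the starting name. In electronic energy in the gas phase, the change from B3LYP-D3(BJ)/def2-SVP to B3LYP-D3(BJ)/def2-TZVP//B3LYP-D3(BJ)/def2-SVP lowers the barrier, counted from the reactant at its lowest located minimum, by 2.8 kcal/mol. On to the next pair. In electronic energy in the gas phase, the change from B3LYP-D3(BJ)/def2-SVP to ωB97X-D/def2-SVP//B3LYP-D3(BJ)/def2-SVP moves the barrier, counted from the reactant at its lowest located minimum, by 0.0 kcal/mol, which counts as about the same. Its partner entry comes straight after. In electronic energy in the gas phase, the change from B3LYP-D3(BJ)/def2-SVP to ωB97X-D/def2-TZVP//B3LYP-D3(BJ)/def2-SVP lowers the barrier, counted from the reactant at its lowest located minimum, by 3.3 kcal/mol. Two single points remain. In electronic energy in the gas phase, the change from B3LYP-D3(BJ)/def2-SVP to ωB97M-V/def2-TZVP//B3LYP-D3(BJ)/def2-SVP lowers the barrier, counted from the reactant at its lowest located minimum, by 5.0 kcal/mol. And for the last of them, in electronic energy in the gas phase, the change from B3LYP-D3(BJ)/def2-SVP to M06-2X/6-31G(d)//B3LYP-D3(BJ)/def2-SVP lowers the barrier, counted from the reactant at its lowest located minimum, by 3.8 kcal/mol.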